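`C[C:1](Cl)=[C:9]=O.C1C[CH:8]=[CH:4]O1`

Bonds C1-C8 and C9-C4 have to be made in `C[C:1](Cl)=[C:9]=O.C1C[CH:8]=[CH:4]O1>>C[C@@:1]1(Cl)[C:9](=O)[C@H:4]2OCC[C@@H:8]12`; which atoms do they join, and how high is the barrier of this step? As drawn, from left to right, this step is a [2+2] cycloaddition of a ketene with an alkene to a cyclobutanone. The ketene is a chain of three atoms, C1, C9 and oxygen, joined by two double bonds. C1 carries a methyl group and a chlorine atom, and C9 carries nothing beyond C1 and its oxygen. The alkene is a five-membered ring of one oxygen and four carbons, with its double bond between C4 and C8. C4 is bonded to the ring oxygen and one hydrogen; C8 is bonded to a ring methylene and one hydrogen. C1-C8 forms between the chlorine-bearing carbon of the ketene and the alkene carbon next to the methylene. C9-C4 forms between the carbonyl carbon and the alkene carbon next to the ring oxygen. C1-C9 drops to a single bond, and C4-C8 drops to a single bond. The new ring holds the four carbons C1, C9, C4 and C8 and is fused to the five-membered ring at C4-C8; C9 is now a ketone carbon. Both barriers are electronic energies in the gas phase, counted from the separated molecules, on geometries from B3LYP-D3(BJ)/def2-SVP. This step's barrier reads 27.7 kcal/mol at B3LYP/def2-SVP and 20.1 kcal/mol at B3LYP-D3(BJ)/def2-SVP, a move by -7.6 kcal/mol. Computed alike, 80 steps of its class show a median move of -6.1 kcal/mol; eight of ten are found in the span from -7.0 kcal/mol to -5.1 kcal/mol: this step lies under the lower end of that span. The barrier at B3LYP-D3(BJ)/def2-SVP of a next step computed alike is estimated by its barrier at B3LYP/def2-SVP with the class's median added, give or take 1.0 kcal/mol: in eight of ten cases or more a counted step stayed within the allowance. Before anything is added, this step's two barriers stand 7.6 kcal/mol apart; once the median is added the distance is 1.5 kcal/mol (the sum: 21.6 kcal/mol): outside the allowance. The 80 steps counted include this step.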